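The bonds to account for in `CO[CH:7](OC)[C:4](=[O:6])[N-:3][N+:8](C)(C)C>>CO[CH:7](OC)[N:3]=[C:4]=[O:6].C[N:8](C)C` are C7-N3, which forms, and C7-C4 and N3-N8, which break. As drawn, from left to right, this step is a Curtius-type rearrangement of an N-acyl aminimide, the carbon group passing from the acyl carbon to nitrogen as the tertiary amine leaves. In the reactant, C7 carries two methoxy groups and a hydrogen and is bonded to the carbonyl carbon C4, while N3 sits between C4 and N8, with a negative charge on N3 and a positive one on N8. N8 carries three methyl groups and leaves with them as `CN(C)C`. In the other product, `CO[CH:7]([N:3]=[C:4]=[O:6])OC`, C7 is bonded to N3 and C4-N3 rises to a double bond. As a chemist who wants to plan around this step, I have three questions. How high is the barrier? How far apart are the answers from one level of theory to the next? How much energy does the step give back?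

The saddle point and the minima on both sides were optimised at B3LYP-D3(BJ)/def2-SVP, and every other level is a single point on those structures. The level is B3LYP-D3(BJ)/def2-SVP in the gas phase and the energies are given in electronic energy, unless something else is named; a barrier is counted from the reactant at its lowest located minimum. I take the shifts ahead of the barriers themselves. What the dispersion term does comes first: at B3LYP-D3(BJ)/def2-SVP, in electronic energy, the D3(BJ) dispersion term raises the barrier, counted from the reactant at its lowest located minimum, by 1.4 kcal/mol. What does a change of basis set do to the barrier? In electronic energy in the gas phase, the change from B3LYP-D3(BJ)/def2-SVP to B3LYP-D3(BJ)/def2-TZVP//B3LYP-D3(BJ)/def2-SVP lowers the barrier, counted from the reactant at its lowest located minimum, by 2.3 kcal/mol. And a change of both functional and basis set? In electronic energy in the gas phase, the change from B3LYP-D3(BJ)/def2-SVP to PBE0-D3(BJ)/def2-TZVP//B3LYP-D3(BJ)/def2-SVP raises the barrier, counted from the reactant at its lowest located minimum, by 3.5 kcal/mol. Two levels remain. The first of the pair: in electronic energy in the gas phase, the change from B3LYP-D3(BJ)/def2-SVP to ωB97X-D/def2-SVP//B3LYP-D3(BJ)/def2-SVP raises the barrier, counted from the reactant at its lowest located minimum, by 8.4 kcal/mol. The second of the pair: in electronic energy in the gas phase, the change from B3LYP-D3(BJ)/def2-SVP to M06-2X/6-311+G(d,p)//B3LYP-D3(BJ)/def2-SVP raises the barrier, counted from the reactant at its lowest located minimum, by 8.0 kcal/mol.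

Now the heights themselves, in the same order of levels. The optimisation level itself has a barrier in electronic energy above the reactant at its lowest located minimum at B3LYP-D3(BJ)/def2-SVP in the gas phase that comes to 25.4 kcal/mol. Next stands a barrier in electronic energy above the reactant at its lowest located minimum at B3LYP/def2-SVP//B3LYP-D3(BJ)/def2-SVP in the gas phase that comes to 24.0 kcal/mol. After it comes a barrier in electronic energy above the reactant at its lowest located minimum at B3LYP-D3(BJ)/def2-TZVP//B3LYP-D3(BJ)/def2-SVP in the gas phase that comes to 23.1 kcal/mol. The step then faces a barrier in electronic energy above the reactant at its lowest located minimum at PBE0-D3(BJ)/def2-TZVP//B3LYP-D3(BJ)/def2-SVP in the gas phase that comes to 28.9 kcal/mol. The calculation goes on with a barrier in electronic energy above the reactant at its lowest located minimum at ωB97X-D/def2-SVP//B3LYP-D3(BJ)/def2-SVP in the gas phase that comes to 33.8 kcal/mol. The last of the six levels has a barrier in electronic energy above the reactant at its lowest located minimum at M06-2X/6-311+G(d,p)//B3LYP-D3(BJ)/def2-SVP in the gas phase that comes to 33.4 kcal/mol.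

That leaves the other end of the path. How much energy comes out once the two products stand apart? In the same order of levels, the calculation opens with a reaction energy of -26.1 kcal/mol in electronic energy between the separate, relaxed molecules of the two sides at B3LYP-D3(BJ)/def2-SVP in the gas phase. Then come a reaction energy of -33.9 kcal/mol in electronic energy between the separate, relaxed molecules of the two sides at B3LYP/def2-SVP//B3LYP-D3(BJ)/def2-SVP in the gas phase and a reaction energy of -28.4 kcal/mol in electronic energy between the separate, relaxed molecules of the two sides at B3LYP-D3(BJ)/def2-TZVP//B3LYP-D3(BJ)/def2-SVP in the gas phase. After these stand a reaction energy of -25.8 kcal/mol in electronic energy between the separate, relaxed molecules of the two sides at PBE0-D3(BJ)/def2-TZVP//B3LYP-D3(BJ)/def2-SVP in the gas phase and a reaction energy of -26.3 kcal/mol in electronic energy between the separate, relaxed molecules of the two sides at ωB97X-D/def2-SVP//B3LYP-D3(BJ)/def2-SVP in the gas phase. The sequence closes with a reaction energy of -23.7 kcal/mol in electronic energy between the separate, relaxed molecules of the two sides at M06-2X/6-311+G(d,p)//B3LYP-D3(BJ)/def2-SVP in the gas phase.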